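The bonds to be made and broken can be read straight from the reaction as drawn, `CC(N)([CH:4]=[O:7])[CH3:8]>>CC1(N)[CH:4]([OH:7])[CH2:8]1`: C8-C4 forms, O7-H8 forms, C8-H8 breaks, and C4-O7 drops to a single bond. What is called its class here: steps of two public data sets, computed anew, whose bonds form, break and change in order between the same elements and in the same pattern as this one's.

The starting material is an aldehyde, `CC([CH3:8])(N)[CH:4]=[O:7]`, one molecule with nothing else taking part in the equation. Its central quaternary carbon carries an amino group, two methyl groups and the formyl group. C4 is the aldehyde carbon: it is bonded to that quaternary carbon, to O7 by a double bond, and to its own hydrogen. C8 is the carbon of one of the two methyl groups, and H8 is one of its three hydrogens. The second methyl group and the amino group carry no labels, and none of their bonds changes. C4 and C8 are both attached to the quaternary carbon, so a bond between them closes a ring. H8 starts on C8 and ends on O7, and in the drawing these two heavy atoms are three bonds apart, by way of the quaternary carbon and C4. At the saddle point the reacting atoms C4, O7, H8 and C8 form a ring of four atoms.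

The product, `CC1(N)[CH2:8][CH:4]1[OH:7]`, is an isomer of the aldehyde and a cyclopropane: the new three-membered ring is made of C4, C8 and the quaternary carbon, which keeps its amino and methyl groups. C4 now bears a hydroxyl group, made of O7 and the former H8, and C8 is a ring methylene.

On geometries from B3LYP-D3(BJ)/def2-SVP throughout: electronic energies in the gas phase, with barriers from the minimum at the reactant end of the path. This step's barrier is 89.2 kcal/mol at B3LYP/def2-SVP and 89.5 kcal/mol at B3LYP-D3(BJ)/def2-SVP: it moves by +0.3 kcal/mol. Of its class 95 steps are computed alike: for them that move has a median of -0.5 kcal/mol, and eight of ten lie between -1.4 kcal/mol and 0.0 kcal/mol: this step lies over the upper end of that span. The class's median move, -0.5 kcal/mol, is small: what counts on a next step of this class computed alike is the allowance: the barrier at B3LYP/def2-SVP with the median added came within 0.9 kcal/mol of the barrier at B3LYP-D3(BJ)/def2-SVP in eight of ten or more of these steps. For this step too the sum came within the allowance: 88.7 kcal/mol, 0.8 kcal/mol from its barrier at B3LYP-D3(BJ)/def2-SVP; the allowance is the longer of the span's two sides, so a step beyond the span's nearer end can still lie within the allowance; with nothing added the two barriers lie 0.3 kcal/mol apart; this step is itself among the 95 steps counted.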